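Drawn structures first: `C(=C\C=C1\C(=C)[C@H](C[C@H](O)C1)[OH:3])/[C@H]1C([C@@H]([C@H](CC#CC(C)(O)C)C)CC1)(C)C.c1(cc[n+:7]([C:2](=O)C)cc1)N(C)C.[O-:5]C(=O)C>>C(#CC[C@@H]([C@H]1CC[C@H](C1(C)C)/C=C/C=C1\C[C@H](C[C@@H](C1=C)[O:3][C:2](C)=O)O)C)C(O)(C)C.O=C([OH:5])C.CN(C)c1cc[n:7]cc1`

The step is an acyl transfer from an acyl pyridinium ion to an alcohol, with a carboxylate taking the proton.

The left side holds the substrate, the acetyl dimethylaminopyridinium and the acetate. The substrate has a six-membered ring with two hydroxyl groups and an exocyclic methylene. From that ring a chain with two double bonds runs to a five-membered ring bearing two methyl groups on one carbon. A side chain then runs through an alkyne to a third hydroxyl group. O3 is the ring hydroxyl oxygen on the carbon beside the methylene-bearing carbon, and it carries H3. C2 is the acetyl carbonyl carbon, bonded to N7, the pyridinium ring nitrogen with the formal plus charge. O5 is the acetate oxygen with the formal minus charge. The right side holds the ester at O3, acetic acid and the neutral pyridine, and no formal charge remains. So O3-C2 forms, H3-O5 forms, C2-N7 breaks and O3-H3 breaks.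

The forecaster was shown the structures, the bonds that change, the method and what was asked, and no number. The forecaster pictured the reactants as a tightly bound, well stabilised ion pair. It reasoned that this resting stabilisation would count against reaction. It also reasoned that the dimethylamino group would make the pyridinium a less eager electrophile. Two things were expected to help: acetate acting as a general base, and electrostatic attraction persisting throughout. For the transition state, the forecaster expected O3-C2 to be substantially developed but long next to a tetrahedral intermediate. It reasoned that C2 is very electrophilic and that the pyridine is a good leaving group. The forecaster reasoned that O3 should become strongly acidified as it bonds to C2. It expected the proton to be well advanced toward O5 for that reason.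

On to the calculation. The origin of geometries and energies is a neural network potential, OrbMol v2. The potential approximates ωB97M-V/def2-TZVPD. A small network trained on similar steps at the potential's target DFT level corrected the electronic energies. Barriers are counted from the minimum on the reactant side, in gas-phase electronic energy; at the start of the path the molecules lie together as a single complex.

How high is the climb? The reactants face a barrier that comes to 8.1 kcal/mol. The blind forecast of 13.0 kcal/mol for the barrier ended up 4.9 kcal/mol too high. The step as drawn comes with an energy of reaction of -29.5 kcal/mol, from one end of the path to the other, the products lying together as one complex. A single conformer and arrangement of the partners was followed, and a lower one is not ruled out.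

Now the bonds, one at a time. The bond orders are Wiberg's, by GFN2-xTB.

Take the new ester link. The product has O3-C2 at 1.34 Å at the product end of the path. The saddle point has an O3-C2 bond order of 0.32 in the transition structure and O3-C2 measuring 1.95 Å in the transition structure. The forecast of 1.72 Å for O3-C2 came out 0.23 Å too short.

Next, the bond to the pyridine nitrogen. The reactant has C2-N7 at 1.46 Å at the path's start, and the saddle point has a C2-N7 length of 1.52 Å at the saddle point. That same picture carries a C2-N7 bond order of 0.83.

Then the hydroxyl bond. The reactant shows O3-H3 at 0.99 Å in the path's first minimum, and the saddle point shows an O3-H3 separation of 1.19 Å in the transition state. The saddle point also carries an O3-H3 bond order of 0.40.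

What about the acetate side of the proton? The acetic acid of the product has H3-O5 at 1.02 Å at the product end. The saddle point has an H3-O5 bond order of 0.42 at the saddle and H3-O5 measuring 1.22 Å in the transition structure. The forecast of 1.13 Å for H3-O5 came out 0.09 Å too short. Zero-point energy is left out of the electronic energies, and a hydrogen moves in this step. Not drawn is a hydrogen bond at the end, from the former H3 to N7. A hydrogen bond that is not drawn joins a hydroxyl hydrogen that stays on its atom to a carbonyl oxygen (two bonds from O5) at the end. At the end of this path the pyridine has left the carbon; a shallow tetrahedral adduct on the way is not ruled out at the reference level.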